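The question: describe how the step `C[C:3](C)=[S+:2][O-:1].C[C:4]#[C:8]c1cccc(Cl)c1>>C[C:3]1(C)[S:2][O:1][C:4](C)=[C:8]1c1cccc(Cl)c1` runs along its path, from the structures to the energies.

Two bonds have to be made, C3-C8 and O1-C4, and in the drawing no bond breaks. As drawn, from left to right, this step is a 1,3-dipolar cycloaddition of a sulfine (a thiocarbonyl oxide) to an alkyne. In the sulfine, C3 carries two methyl groups and is doubly bonded to S2. S2 carries a formal plus charge and is joined to O1, which carries a formal minus charge. In the alkyne, C4 carries a methyl group, C8 carries the chlorophenyl ring, and the two are triply bonded. As drawn, C3-S2 drops to a single bond and C8-C4 drops to a double bond. The formal charges on S2 and O1 are gone in the drawn product. There, C3 is bonded to S2 and C8 and keeps its two methyl groups, while O1 is bonded to S2 and C4. The drawn product has a five-membered ring that holds one sulfur, one oxygen and three carbons. Sulfur and oxygen stand side by side in that ring.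

Following the path takes two conventions. For the energies, the level is B3LYP-D3(BJ)/def2-SVP in the gas phase and the energies are given in electronic energy, unless something else is named; a barrier is counted from the complex of the two partners. For the bonds, the charges are IAO charges and the bond orders are of Wiberg's kind, in the IAO basis.

How far apart are C3 and C8, and O1 and C4, at the opening point of the path taken here? 1% into the stretch of the path in which the bonds change, the electronic energy at B3LYP-D3(BJ)/def2-SVP in the gas phase stands at 13.8 kcal/mol above the complex of the two partners; C3-C8 is 2.78 Å long (bond order 0.04), O1-C4 is 2.43 Å long (0.07).

Where does the transition state lie? The transition state lies at 38% of the stretch of the path in which the bonds change. Judged by how far the bond changes have come, the transition state is early. How long are C3-C8 and O1-C4 at that place? 38% into the stretch of the path in which the bonds change, the electronic energy at B3LYP-D3(BJ)/def2-SVP in the gas phase stands at 24.1 kcal/mol above the complex of the two partners; C3-C8 is 2.39 Å long (bond order 0.27), O1-C4 is 1.98 Å long (0.37).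

How high is the barrier? The calculation gives a barrier of 24.1 kcal/mol in electronic energy above the complex of the two partners at B3LYP-D3(BJ)/def2-SVP in the gas phase. Beside it stands a barrier of 30.2 kcal/mol in electronic energy above the complex of the two partners at ωB97M-V/def2-TZVP//B3LYP-D3(BJ)/def2-SVP in the gas phase. The path runs in one stage.

How long are C3-C8 and O1-C4 beyond the transition state? 74% into the stretch of the path in which the bonds change, the electronic energy at B3LYP-D3(BJ)/def2-SVP in the gas phase stands at 2.5 kcal/mol below the complex of the two partners; C3-C8 is 1.98 Å long (bond order 0.73), O1-C4 is 1.51 Å long (0.91). The point at 74% of that stretch is not the path's end: its energy stands 41.7 kcal/mol above the minimum at the product end of the path. The whole step has a reaction energy of -44.2 kcal/mol in electronic energy between the minima at the two ends of the path at B3LYP-D3(BJ)/def2-SVP in the gas phase. Oxidised sulfur needs a larger basis than def2-SVP. This step's reaction energy is better taken from ωB97M-V/def2-TZVP, which on the same geometries gives -39.3 kcal/mol.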